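In `[H]/N=[CH:8]\[O:3]/[CH:6]=[CH:1]/C>>[H]/N=[CH:8]\[CH:1](C)[CH:6]=[O:3]`, C1 carries a methyl group and one hydrogen, C6 carries one hydrogen, and C8 carries one hydrogen and a double bond to a nitrogen that bears a hydrogen of its own. The steps of one class all share one pattern of changing bonds between the same elements; in this step a carbon-carbon bond forms, a carbon-oxygen bond breaks, a carbon-oxygen single bond becomes a double bond and a carbon-carbon double bond becomes a single bond; the members are steps that start from one molecule, taken from a public data set and computed anew. Of a structure only the changing bonds, and which of them have an atom in common, decide on membership; 10 non-hydrogen atoms is the largest member's size. In the reactant, O3 is the link between two unsaturated ends: it is bonded to C8 of the imine unit on one side and to C6 of a propenyl chain on the other, with C6 double-bonded to C1. C8 and C1 lie three bonds apart, through O3 and C6. In the step, the imine carbon C8 leaves O3 and attaches to C1: C8-C1 forms and C8-O3 breaks. C6-O3 rises to a double bond, and C6-C1 drops to a single bond. At the saddle point, the reacting atoms C8, O3, C6 and C1 form a ring of four atoms. In the product, O3 is bonded to C6 alone, and C6 is an aldehyde carbon bearing one hydrogen. The new carbon-carbon bond makes C1 a saturated carbon, bearing C8, C6, the methyl group and one hydrogen. Barriers from the minimum at the reactant end of the path, in electronic energy, in the gas phase, on geometries optimised at B3LYP-D3(BJ)/def2-SVP. 61.1 kcal/mol at B3LYP-D3(BJ)/def2-SVP, 64.5 kcal/mol at ωB97M-V/def2-TZVP: this step's barrier moves by +3.4 kcal/mol between the two. Eight of ten of the 82 steps of its class computed alike show a move between -0.2 kcal/mol and +2.8 kcal/mol, with a median of +1.4 kcal/mol: this step lies over the upper end of that span. The allowance, 1.6 kcal/mol, is larger than the class's median move, +1.4 kcal/mol: on a next step of this class computed alike expect the barrier at ωB97M-V/def2-TZVP within 1.6 kcal/mol of the barrier at B3LYP-D3(BJ)/def2-SVP with the median added, as in eight of ten or more of these steps; on a single step the median may bring the sum nearer or take it further off. With nothing added this step's barriers at B3LYP-D3(BJ)/def2-SVP and at ωB97M-V/def2-TZVP lie 3.4 kcal/mol apart; with the median added the sum reads 62.5 kcal/mol and misses by 2.0 kcal/mol: outside the allowance. This step belongs to the 82 steps counted.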